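Look at the reactant before anything else, `[NH2+]=[C:9](/[C-:1]=[NH+:6]/[CH2-:7])[CH2:4]O`, and ask which groups sit on the reacting atoms. C9 carries an iminium-type nitrogen drawn with a positive charge, the hydroxymethyl carbon C4, and C1. C1 is drawn as a carbanion and is double-bonded to N6, which bears one hydrogen and a positive charge. N6 is bonded to C7, a methylene carbon drawn with a negative charge. C4 is a saturated carbon with a hydroxyl group on it. Now look at the product, `N[C:9]#[C:1][NH:6][CH2:7][CH2:4]O`. Here nothing is drawn charged, an amino group sits on C9, and the hydroxyl-bearing C4 is attached to C7.

What has to change between these two pictures? C4-C9 breaks and C4-C7 forms. C9, C1, N6 and C7 make a chain of four atoms, so with C4 bridging its two termini the reacting atoms form a ring of five at the saddle point. In the drawings the link between C1 and C9 is single in the reactant and triple in the product, while C1-N6 and the bond from C9 to its nitrogen both go from double to single.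

What would you expect from the structures alone? The forecaster pictured C7 as a nucleophile attacking C4 while C9 departs, and it reasoned that the electrons left on C9 would go into the new multiple bond to C1. The forecaster judged the charged reactant to be strongly destabilised, and it expected the neutral product to be the much stabler side. The forecaster concluded that the new bond to C7 should still be long at the saddle point, while the bond to C9 was thought to be weakened and appreciably stretched. It therefore expected the breaking bond to be further along than the forming one. The forecaster thought that backside attack at a saturated carbon in a puckered five-membered arrangement would be awkward, so the barrier should stay considerable despite the favourable energy balance.

Now the saddle point. How long are the two bonds to C4 there? The calculation gives 2.21 Å for C4-C9 and 2.29 Å for C4-C7 at the transition state. On the breaking bond: the forecast of 2.05 Å for C4-C9 came out 0.16 Å too short. On the forming bond: the forecast of 2.25 Å for C4-C7 came out 0.04 Å too short, which counts as a hit.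

How far has each bond changed? A word on the measure is needed here: the bond orders are of Wiberg's kind, in the IAO basis and the charges are IAO charges, at B3LYP-D3(BJ)/def2-SVP on the data set's geometries. The calculation gives a C4-C9 bond order of 0.39 at the transition state and a C4-C7 bond order of 0.44. In shares of the whole change, C4-C9 has made 60% of its change in bond order, and C4-C7 has made 43% of its change in bond order. On the comparison of the two: the blind forecast that C4-C9 would be further along than C4-C7 at the transition state has the numbers leaning in its favour: they put C4-C9 ahead, though not by enough on every measure for a firm call. What about the rest of the ring? The calculation gives a C1-C9 bond order of 1.93 at the transition state and a C7-N6 bond order of 1.27. Which side does the saddle point look like? On average, the two forming and breaking bonds have made 52% of their change in bond order on average, and the transition state is central.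

Only now do you ask about energies, and a convention comes with them: unless something else is named, an energy here is an electronic energy at B3LYP-D3/TZVP in the gas phase, and a barrier is counted from the reactant as the data set optimised it on its own. The energies are the RGD1 data set's own, at B3LYP-D3/TZVP; the set assigned the saddle point to this reaction with a trained classifier and reports no path followed from it at a DFT level; bond orders and charges are ours, at B3LYP-D3(BJ)/def2-SVP on the data set's geometries. The data set lists this step in the opposite direction: the side told here as the reactant is the one that it lists as the product, and the barrier told here is counted from the data set's own energies of the saddle point and of that side.

How high is the barrier? The calculation gives a barrier in electronic energy at B3LYP-D3/TZVP in the gas phase (above the reactant as the data set optimised it on its own) that comes to 55.4 kcal/mol. On that height: the blind forecast of 32.0 kcal/mol for the barrier in electronic energy at B3LYP-D3/TZVP in the gas phase (above the reactant as the data set optimised it on its own) came out 23.4 kcal/mol too low. How do the two sides compare? The calculation gives a reaction energy in electronic energy at B3LYP-D3/TZVP in the gas phase (between the molecules of the two sides, each as the data set optimised it on its own) that comes to -22.0 kcal/mol. And the way back? For it the calculation gives a reverse barrier in electronic energy at B3LYP-D3/TZVP in the gas phase (above the product as the data set optimised it on its own) that comes to 77.4 kcal/mol.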